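The ring in which the bonds change has five atoms, and the reaction as drawn gives them their labels: `Cl[C:9]#[N+:4][N-:5]c1ccccc1.CN(C)C(=O)[C:1]#[CH:2]>>CN(C)C(=O)[c:1]1[n:5](-c2ccccc2)[n:4][c:9](Cl)[cH:2]1`. C9, N4 and N5 come from the first molecule, an open chain of three atoms. C9 carries a chlorine and is triply bonded to N4. N4 carries the formal plus charge, and N5, which bears a phenyl group, carries the formal minus charge. C1 and C2 come from the second molecule, the dimethylamide of propiolic acid, an alkyne. Its triple bond joins C1, which bears the carbonyl carbon of the amide group, to C2, which bears a hydrogen. Two methyl groups sit on the amide nitrogen. The two molecules join at both ends of the chain: at the carbon end a new bond C9-C2 forms, and at the nitrogen end a new bond N5-C1 forms. C9-N4 drops to a double bond, and C2-C1 drops to a double bond. The product has a closed ring of five atoms with two ring nitrogens side by side, and the formal charges are gone.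

For this reaction's class there is a card (the numbers of one class's reactions, counted together), made from 30 reactions that we computed ourselves; as drawn, each is a 1,3-dipolar cycloaddition of a nitrile imine to an alkyne; they all pair a nitrile imine with a terminal alkyne; of each the card counts the path that bonds the substituted carbon of the alkyne to the nitrogen end of the dipole. At ωB97M-V/def2-TZVP//B3LYP-D3(BJ)/def2-SVP in the gas phase, all energies are electronic; a barrier counts from the separated molecules. 6.0 kcal/mol is the card's median barrier, and 1.4 kcal/mol to 8.8 kcal/mol holds eight of ten of its barriers. For a member left out, the estimate by the others' median lies 2.5 kcal/mol from its calculated barrier on the mean; it comes within two kcal/mol for 47% of the members. Estimated from the other members alone, this reaction's barrier is 6.0 kcal/mol. -0.9 kcal/mol is the barrier from this reaction's own calculation. The minus sign means that the saddle point lies below the separated molecules, which first bind to a complex. Against the card's middle eight tenths this barrier lies under the span's lower end. The estimate came out 6.9 kcal/mol too high, a miss larger than the card's mean error of 2.5 kcal/mol. At the saddle point, the card has C9-C2 between 2.24 Å and 2.35 Å in eight of ten reactions and estimates 2.29 Å; calculated: 2.37 Å; the card has N5-C1 between 2.45 Å and 2.70 Å in eight of ten reactions and estimates 2.62 Å; calculated: 2.61 Å.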